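In `Fc1cc(F)cc([C:4](=[O:9])[SiH3:3])c1>>Fc1cc(F)cc([C:4][O:9][SiH3:3])c1` the bonds that have to be made and broken are these: Si3-O9 forms and Si3-C4 breaks. The step drawn here, read from left to right, is a 1,2-shift of silicon from carbon to oxygen in an acylsilane. The reactant carries a carbonyl group whose carbon, C4, has three neighbours: O9 through a double bond, Si3 through a single bond, and one carbon of a benzene ring through a single bond. O9 is bonded to C4 alone. Si3 bears three hydrogen atoms besides C4, which gives it four single bonds, and the silyl group has no substituent other than hydrogen. The benzene ring has six carbons and carries its substituents on alternating positions: the carbonyl carbon C4 and two fluorine atoms, each fluorine meta to C4 and meta to the other fluorine. The three remaining ring positions bear hydrogen. The fluorine atoms stand on ring carbons that are bonded to none of the reacting atoms. The bond from C4 to the ring appears on both sides of the arrow, and so do the three silicon-hydrogen bonds. Neither side carries a formal charge, and both sides hold the same atoms, so this is the rearrangement of a single molecule with no partner. In the product, Si3-O9 is the new bond and C4-O9 drops to a single bond. O9 now bears C4 and Si3, Si3 bears O9 and its three hydrogens, and C4 is a divalent carbon bearing O9 and the ring. On geometries from B3LYP-D3(BJ)/def2-SVP throughout: electronic energies in the gas phase, with barriers from the reactant at its lowest located minimum. This step's barrier reads 34.4 kcal/mol at B3LYP/def2-SVP and 35.8 kcal/mol at B3LYP-D3(BJ)/def2-SVP, a move by +1.4 kcal/mol. Among the 81 steps of its class computed alike the median move is +1.3 kcal/mol; between +0.6 kcal/mol and +2.1 kcal/mol lie eight of ten: this step lies inside that span. For a next step of this class computed alike: add the class's median to the barrier at B3LYP/def2-SVP and allow for 0.8 kcal/mol: in eight of ten or more of these steps the sum lay that near the barrier at B3LYP-D3(BJ)/def2-SVP. For this step too the sum came within the allowance: 35.7 kcal/mol, 0.1 kcal/mol from its barrier at B3LYP-D3(BJ)/def2-SVP; taken as it is, the barrier at B3LYP/def2-SVP misses that at B3LYP-D3(BJ)/def2-SVP by 1.4 kcal/mol; this step is one of the 81 steps counted.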